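`Cl[C:4]1=[CH:3][CH:6]=[CH:7]C1.COC(=O)[C:2](F)=[CH2:8]`

What happens to the reaction of this chlorinated ring with its partner when the fluoro group on C2 gives way to a bromo group?

Good question; let us begin with what the drawings show. The ring, `Cl[C:4]1=[CH:3][CH:6]=[CH:7]C1`, carries a chlorine on C4, and its two double bonds run C4 to C3 and C6 to C7. A methylene closes the five-membered ring between C4 and C7. The partner, `COC(=O)[C:2](F)=[CH2:8]`, has a methylene end, C8, and an inner carbon, C2, which holds the ester group and the fluorine. In the bromo member, `COC(=O)[C:2](Br)=[CH2:8]`, bromine stands in that place and everything else is unchanged.

Two bonds form, C4-C8 and C7-C2. C3-C6 rises to a double bond, while C4-C3, C6-C7 and C8-C2 each drop to a single bond. The changed group sits directly on C2, an atom that gains a bond, and the chlorine sits on C4, an atom of the other new bond.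

Three questions are open. What does the swap do to the barrier? Does C7-C2, at the changed atom, look different at the transition state? And what of C4-C8, one atom away from the changed group?

The energies need a convention: energies are given in electronic energy at ωB97M-V/def2-TZVP//B3LYP-D3(BJ)/def2-SVP in the gas phase, unless something else is named, and a barrier is counted from the separated molecules. For this pair, going from the fluoro member to the bromo member lowers the barrier in electronic energy above the separated molecules at ωB97M-V/def2-TZVP//B3LYP-D3(BJ)/def2-SVP in the gas phase by 1.1 kcal/mol, from 13.8 kcal/mol to 12.7 kcal/mol.

Now take each transition state, one bond at a time. Begin at the changed atom, with C7-C2. C7-C2 at the transition state of the fluoro member, 2.36 Å, is shorter than that bond at the transition state of the bromo member, 2.50 Å. The bond orders are of Wiberg's kind, in the IAO basis, at B3LYP-D3(BJ)/def2-SVP. How far has that bond come? C7-C2 has covered 30% of the way to its product bond order at the transition state of the fluoro member, and C7-C2 has covered 25% of the way to its product bond order at the transition state of the bromo member.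

Next comes the bond at the other end of the partner, C4-C8. C4-C8 at the transition state of the bromo member, 2.03 Å, is shorter than that bond at the transition state of the fluoro member, 2.10 Å. Its share of the change? The share of its change in bond order that C4-C8 has made at the transition state of the fluoro member, 45%, and that at the transition state of the bromo member, 49%, are about the same.

How do the two bonds compare within each member? C4-C8 at the transition state of the fluoro member, 2.10 Å, is shorter than C7-C2, 2.36 Å, and C4-C8 at the transition state of the bromo member, 2.03 Å, is shorter than C7-C2, 2.50 Å. At the transition state of the bromo member, C4-C8 is further along than C7-C2. Along the path as a whole, the transition state is early in both members.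

Where does the step end? The reaction energy in electronic energy between the separate, relaxed molecules of the two sides at ωB97M-V/def2-TZVP//B3LYP-D3(BJ)/def2-SVP in the gas phase for the fluoro member, -33.4 kcal/mol, and that for the bromo member, -33.3 kcal/mol, are about the same.

And does the barrier go along with a bond length at the transition state?

In this pair the lower barrier in electronic energy above the separated molecules at ωB97M-V/def2-TZVP//B3LYP-D3(BJ)/def2-SVP in the gas phase goes with the shorter C4-C8 distance at the transition state.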